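Notes to self, so that I can rebuild this step from the drawing alone. In `COC(OC)/[C:7](C)=[S+:5]/[O-:4]`, C7 carries a methyl group and a carbon with two methoxy groups, and C7 is double-bonded to S5. S5 bears O4, with a formal plus charge on S5 and a formal minus charge on O4. In `C[C:9]#[C:1]Br`, a triple bond joins C9 and C1; C9 carries a methyl group and C1 carries the bromine.

The whole step as drawn: `COC(OC)/[C:7](C)=[S+:5]/[O-:4].C[C:9]#[C:1]Br>>COC(OC)[C@:7]1(C)[S:5][O:4][C:1](Br)=[C:9]1C`. As drawn, from left to right, this step is a 1,3-dipolar cycloaddition of a sulfine (a thiocarbonyl oxide) to an alkyne.

Reading across the arrow: C7-C9 forms and O4-C1 forms, so two new bonds link the two molecules. C7-S5 drops to a single bond. C9-C1 goes from triple to double as drawn, with the bromine staying on C1 and the methyl group staying on C9. The product `COC(OC)[C@:7]1(C)[S:5][O:4][C:1](Br)=[C:9]1C` holds a five-membered ring of C7, S5, O4, C1 and C9, and it carries no formal charges.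

The saddle point and the minima on both sides were optimised at B3LYP-D3(BJ)/def2-SVP. At the saddle point, the reacting atoms form a ring of five atoms. PBE0-D3(BJ)/def2-TZVP and ωB97X-D/def2-SVP are single points on those geometries. What does changing the level do to the barrier? How high is the saddle point at each of the three levels? And where do the two sides of the reaction stand?

What follows is electronic energy at B3LYP-D3(BJ)/def2-SVP in the gas phase wherever nothing else is named, with each barrier counted from the separated molecules.

Shifts come before the barriers in these notes. Going from B3LYP-D3(BJ)/def2-SVP to PBE0-D3(BJ)/def2-TZVP//B3LYP-D3(BJ)/def2-SVP, in electronic energy in the gas phase, raises the barrier, counted from the separated molecules, by 7.6 kcal/mol. Next, going from B3LYP-D3(BJ)/def2-SVP to ωB97X-D/def2-SVP//B3LYP-D3(BJ)/def2-SVP, in electronic energy in the gas phase, raises the barrier, counted from the separated molecules, by 6.0 kcal/mol.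

Now the heights themselves, in the same order of levels. With the saddle point and the minima on both sides kept as optimised at B3LYP-D3(BJ)/def2-SVP, the barrier in electronic energy above the separated molecules in the gas phase comes to 16.3 kcal/mol at B3LYP-D3(BJ)/def2-SVP, 23.9 kcal/mol at PBE0-D3(BJ)/def2-TZVP and 22.2 kcal/mol at ωB97X-D/def2-SVP.

Last, the ring product against the two separate reactants. The geometry's own level has a -63.7 kcal/mol reaction energy in electronic energy between the separate, relaxed molecules of the two sides at B3LYP-D3(BJ)/def2-SVP in the gas phase. The single points give a -53.4 kcal/mol reaction energy in electronic energy between the separate, relaxed molecules of the two sides at PBE0-D3(BJ)/def2-TZVP//B3LYP-D3(BJ)/def2-SVP in the gas phase and a -67.1 kcal/mol reaction energy in electronic energy between the separate, relaxed molecules of the two sides at ωB97X-D/def2-SVP//B3LYP-D3(BJ)/def2-SVP in the gas phase.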